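The question: for the step `C/[CH:3]=[C:1](/O)N[NH:4][CH:5]=O>>C[CH:3]([CH:5]=O)[C:1]1(O)N[NH:4]1`, how high is the barrier, how long are the changing bonds at the top of the climb, and how far has the step come there?

The forecaster pictured a concerted shift of the formyl group from N4 to C3. N4 would then swing onto C1 and close a three-membered ring of two nitrogens and one carbon.

The drawn structures give the frame for this picture. On the left, C3 carries the methyl group and is doubly bonded to C1. C1 carries the hydroxyl group and an unlabelled nitrogen, that nitrogen is joined to N4, and N4 carries C5 of the formyl group. On the right, C3 carries the methyl group, the aldehyde carbon C5 and C1, while C1, the unlabelled nitrogen and N4 make up a three-membered ring. So C5-C3 forms, N4-C1 forms, N4-C5 breaks, and C1-C3 drops to a single bond.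

The forecaster reasoned that the nitrogen's delocalisation into the formyl group must be given up for N4-C5 to cleave. That loss should cost energy. The forecaster argued that bond migration combined with ring closure should put the barrier above ordinary pericyclic values. A product with a new three-membered ring should lie clearly uphill. An uphill step should have a transition state that resembles the product, so the forecaster expected both forming bonds to be fairly short and the transition state to be late.

The calculation locates a stationary structure with a single imaginary frequency of 546i cm-1.

Now the height of the climb. Barriers are counted from the minimum at the reactant end of the path; unless something else is named they are given in electronic energy, in the gas phase, at ωB97M-V/def2-TZVP//B3LYP-D3(BJ)/def2-SVP. With the saddle point and the minima on both sides kept as optimised at B3LYP-D3(BJ)/def2-SVP, the barrier in electronic energy above the minimum at the reactant end of the path in the gas phase comes to 70.0 kcal/mol at B3LYP-D3(BJ)/def2-SVP, 69.9 kcal/mol at M06-2X/def2-TZVP and 67.4 kcal/mol at ωB97M-V/def2-TZVP. The blind forecast of 52.0 kcal/mol for the barrier in electronic energy above the minimum at the reactant end of the path at ωB97M-V/def2-TZVP//B3LYP-D3(BJ)/def2-SVP in the gas phase lies 15.4 kcal/mol under the calculated value. The step as a whole comes with a reaction energy in electronic energy between the minima at the two ends of the path at ωB97M-V/def2-TZVP//B3LYP-D3(BJ)/def2-SVP in the gas phase that comes to 18.4 kcal/mol.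

Next come the two forming bonds, starting with the new carbon-carbon link. The optimised structure has a C5-C3 distance of 1.69 Å at the transition state, against a C5-C3 distance of 1.53 Å at the product end of the path. The blind forecast of 2.10 Å for C5-C3 at the transition state is 0.41 Å longer than the calculated value.

The ring closure onto C1 is the other forming bond. Here the geometry shows an N4-C1 distance of 1.96 Å, against an N4-C1 distance of 1.44 Å at the product end of the path. The blind forecast of 1.90 Å for N4-C1 at the transition state is 0.06 Å shorter than the calculated value and counts as a hit.

The breaking bond starts from an N4-C5 distance of 1.36 Å at the reactant end of the path and reaches an N4-C5 distance of 1.75 Å at the transition state. N4-C1 at the transition state, 1.96 Å, is longer than N4-C5, 1.75 Å.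

How far has each bond come at the top? By bond order is meant the Wiberg bond order in the IAO basis, by charge the IAO charge, at B3LYP-D3(BJ)/def2-SVP. The forming pair stands at C5-C3 with a bond order of 0.72 at the transition state and N4-C1 with a bond order of 0.35, and the breaking bond at N4-C5 with a bond order of 0.60. Alongside these three the calculation has C1-C3 with a bond order of 1.09. Measured as progress, C5-C3 has made 75% of its change in bond order, while N4-C1 has made 36% of its change in bond order. N4-C5 has made 52% of its change in bond order. The three forming and breaking bonds have made 54% of their change in bond order on average. The blind forecast that the transition state would be late does not hold: this is a central transition state.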